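The phenoxy member: `C[N:8]1[C:3](=[O:10])[C:6](=[O:2])[C:7](Cl)=[C:4]1Oc1ccccc1>>C/[N:8]=[C:4](\Oc1ccccc1)[C:7](Cl)=[C:6]=[O:2].[C-:3]#[O+:10]`. The pentafluorophenyl member: `C[N:8]1[C:3](=[O:10])[C:6](=O)[C:7](Cl)=[C:4]1c1c(F)c(F)c(F)c(F)c1F>>C/[N:8]=[C:4](\c1c(F)c(F)c(F)c(F)c1F)[C:7](Cl)=[C:6]=O.[C-:3]#[O+:10]`. Read from left to right, both reactions drawn here are of one class: each is a loss of carbon monoxide from a pyrrole-2,3-dione to an imidoylketene.

Both reactants share one frame: a five-membered ring of one nitrogen and four carbons, with a methyl group on the nitrogen, two adjacent carbonyl groups and a chlorine atom on the ring double bond. Taken atom by atom, N8 bears the methyl group and is bonded to the carbonyl carbon C3, which carries O10. C3 is bonded to C6, the other carbonyl carbon, and C6 to C7, which bears the chlorine. C7 is double-bonded to C4, and C4 is bonded back to N8.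

Two bonds break in each reaction, N8-C3 and C3-C6, and the ring opens. No bond forms between atoms that were apart. C3 departs with O10 as carbon monoxide, and C3-O10 rises to a triple bond. In the open chain, N8-C4 rises to a double bond, C7-C4 drops to a single bond and C6-C7 rises to a double bond. The second product is thus the imidoylketene, with an imine at N8 and C4 and a ketene at C7 and C6.

The one group that differs stands on C4. In the phenoxy member it is a phenyl ring joined through an oxygen atom; in the pentafluorophenyl member it is a benzene ring with five fluorine atoms, joined directly through a ring carbon. C4 is an end of neither breaking bond; it is bonded to N8, which loses its bond to C3.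

A barrier means, for both members, the height above the reactant at its lowest located minimum; the geometries come from B3LYP-D3(BJ)/def2-SVP for both levels; the numbers compared are electronic energies in the gas phase; two barriers that lie 1.0 kcal/mol or less apart count as too close to call. The phenoxy member's barrier stands at 47.4 kcal/mol and the pentafluorophenyl member's at 49.0 kcal/mol at B3LYP/def2-SVP; between the two lies a gap of 1.6 kcal/mol, the phenoxy member being the lower. The barriers at B3LYP-D3(BJ)/def2-SVP are 46.6 kcal/mol for the phenoxy member and 48.2 kcal/mol for the pentafluorophenyl member, a gap of 1.6 kcal/mol with the phenoxy member as the lower. The barriers move by -0.8 kcal/mol for the phenoxy member and by -0.8 kcal/mol for the pentafluorophenyl member between B3LYP/def2-SVP and B3LYP-D3(BJ)/def2-SVP; the gap, the pentafluorophenyl member's barrier less the phenoxy member's, stays at +1.6 kcal/mol: unchanged to the tenth. Across 202 counted pairs of 139 reactions in this class, the median size of a barrier's move is 0.6 kcal/mol, that of a gap's move 0.2 kcal/mol; 0.3 kcal/mol or less is the move of eight gaps in ten; where the gap is called at B3LYP/def2-SVP, in 143 pairs, the order holds at B3LYP-D3(BJ)/def2-SVP in 136, turns in none and is too close to call in 7; the count takes in this pair too. Should a further pair of this class come up, the gap at B3LYP-D3(BJ)/def2-SVP is estimated as the gap at B3LYP/def2-SVP, plus or minus 0.3 kcal/mol in eight cases of ten; a single barrier is another matter: its median move, 0.6 kcal/mol, is at least twice the gap's, 0.2 kcal/mol; none of these numbers says how accurate either level is. For this pair the gap's move is 0.0 kcal/mol: within the 0.3 kcal/mol that covers eight cases of ten; the pair's order holds: the phenoxy member has the lower barrier at B3LYP/def2-SVP and at B3LYP-D3(BJ)/def2-SVP.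

How often such an estimate holds was counted on some computed cases of the class; for further cases it may hold less often.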